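Two bonds are our business in `C[Si](C)(C)O[C:5](=[CH2:2])[O:4][CH2:9]/[CH:8]=[CH:1]/C(F)(F)F>>C[Si](C)(C)O[C:5]([CH2:2][C@H:1](C(F)(F)F)[CH:8]=[CH2:9])=[O:4]`: C2-C1 forms and O4-C9 breaks. Let us read the left side on the board. O4 links C5 to C9. C5 also carries the trimethylsilyloxy group and a double bond to the methylene end C2. C9 is bonded to C8, and C8 is double-bonded to C1, which bears the trifluoromethyl group. Around those two changes the rest of the chain rearranges: C5-O4 rises to a double bond, C2-C5 drops to a single bond, C9-C8 rises to a double bond and C8-C1 drops to a single bond. On the right side, C1 holds the trifluoromethyl group, C2, C8 and a hydrogen.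

The step drawn here, read from left to right, is a Claisen-type [3,3]-sigmatropic rearrangement of an allyl vinyl or allyl aryl ether, sulfide or amine.

We optimise the saddle point and the minima on both sides at B3LYP-D3(BJ)/def2-SVP. At that saddle point the reacting atoms form a ring of six atoms, in a chair. Each of the other levels we consult is a single point on those structures. So what do we want to know? How high is the barrier at the level of the structures, and what is the reaction energy? What does each other level give, and how far does its barrier differ from that number?

Unless something else is named, barriers are counted from the reactant at its lowest located minimum and given in electronic energy, in the gas phase, at B3LYP-D3(BJ)/def2-SVP. The calculation gives the step a 21.5 kcal/mol barrier at B3LYP-D3(BJ)/def2-SVP in the gas phase, in electronic energy, above the reactant at its lowest located minimum. Across the whole step it gives a reaction energy of -33.9 kcal/mol at B3LYP-D3(BJ)/def2-SVP in the gas phase, in electronic energy, between the reactant and the product, each at its lowest located minimum.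

We keep the functional of that level, change the basis set and turn to B3LYP-D3(BJ)/def2-TZVP. Single points on our structures yield a 19.6 kcal/mol barrier at B3LYP-D3(BJ)/def2-TZVP//B3LYP-D3(BJ)/def2-SVP in the gas phase, in electronic energy, above the reactant at its lowest located minimum. With the two ends of the path in view, we read a reaction energy of -34.0 kcal/mol at B3LYP-D3(BJ)/def2-TZVP//B3LYP-D3(BJ)/def2-SVP in the gas phase, in electronic energy, between the reactant and the product, each at its lowest located minimum. Set against B3LYP-D3(BJ)/def2-SVP, B3LYP-D3(BJ)/def2-TZVP//B3LYP-D3(BJ)/def2-SVP lowers the barrier, counted from the reactant at its lowest located minimum, by 1.9 kcal/mol; both barriers are in electronic energy in the gas phase.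

Then we hold that basis set, change the functional and turn to ωB97X-D/def2-TZVP. Single points on the same structures yield a 25.5 kcal/mol barrier at ωB97X-D/def2-TZVP//B3LYP-D3(BJ)/def2-SVP in the gas phase, in electronic energy, above the reactant at its lowest located minimum. The two ends of the path come with a reaction energy of -36.1 kcal/mol at ωB97X-D/def2-TZVP//B3LYP-D3(BJ)/def2-SVP in the gas phase, in electronic energy, between the reactant and the product, each at its lowest located minimum. Set against B3LYP-D3(BJ)/def2-SVP, ωB97X-D/def2-TZVP//B3LYP-D3(BJ)/def2-SVP raises the barrier, counted from the reactant at its lowest located minimum, by 4.0 kcal/mol; both barriers are in electronic energy in the gas phase.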